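`COC(=O)[CH-:9][N+:4](=O)[O-].C[C:7](=[CH2:2])[C:6](C)=[O:5]`

I start with what is drawn. C9 carries a formal negative charge, and two groups sit on it: the ester group and the nitro group, through N4. In the other molecule C2 is a methylene end, double-bonded to C7. C7 bears a methyl group and is joined to C6. C6 is a carbonyl carbon, it also bears a methyl group, and its oxygen is O5. I write the step out: `COC(=O)[CH-:9][N+:4](=O)[O-].C[C:7](=[CH2:2])[C:6](C)=[O:5]>>COC(=O)[C@@H:9]([N+:4](=O)[O-])[CH2:2]/[C:7](C)=[C:6](\C)[O-:5]`. As drawn, from left to right, this step is a conjugate addition to an unsaturated carbonyl compound.

Now I follow the drawing. The bond C9-C2 forms. C2-C7 drops to a single bond, C7-C6 rises to a double bond, and C6-O5 drops to a single bond. The formal negative charge ends on O5. C9 now bears a hydrogen, the ester group, the nitro group and C2.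

How high is the climb? I set out the forecaster's reasoning before any number. The forecaster reasoned that the charge of the anion was spread over the nitro oxygens and the ester carbonyl oxygen. It reasoned that bonding at C9 would give up that spreading and force the carbon to pyramidalize, and that this would cost energy. The methyl group on C7 should act as a mild drag on the approach to C2. The enone would then be a less eager acceptor than an unsubstituted vinyl ketone. The forecaster concluded that both effects would lift the barrier above that of a simpler enolate.

And the overall step? The forecaster assumed that a sigma bond built at the expense of a pi bond would be strongly favourable. It argued that the product anion would be less stabilized than the doubly stabilized starting anion, and that this would cost much of the gain. It concluded that the step would run mildly downhill.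

Now the calculation. The level is ωB97M-V/def2-TZVP//B3LYP-D3(BJ)/ma-def2-SVP (with p functions on hydrogen) in a conductor-like polarizable continuum model of dimethyl sulfoxide and the energies are given in electronic energy, unless something else is named; a barrier is counted from the separated molecules; the geometries were optimised in that medium too. The saddle point stands behind a 13.4 kcal/mol barrier in electronic energy above the separated molecules at ωB97M-V/def2-TZVP//B3LYP-D3(BJ)/ma-def2-SVP (with p functions on hydrogen) in a conductor-like polarizable continuum model of dimethyl sulfoxide. The blind forecast of 13.0 kcal/mol for the barrier in electronic energy above the separated molecules at ωB97M-V/def2-TZVP//B3LYP-D3(BJ)/ma-def2-SVP (with p functions on hydrogen) in a conductor-like polarizable continuum model of dimethyl sulfoxide lies 0.4 kcal/mol under the calculated value and counts as a hit.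

I go on through the kinds of energy, one at a time. With zero-point energy I reach a 14.7 kcal/mol barrier in electronic energy with zero-point energy above the separated molecules at ωB97M-V/def2-TZVP//B3LYP-D3(BJ)/ma-def2-SVP (with p functions on hydrogen) in a conductor-like polarizable continuum model of dimethyl sulfoxide. Enthalpy gives a 14.5 kcal/mol barrier in enthalpy above the separated molecules at ωB97M-V/def2-TZVP//B3LYP-D3(BJ)/ma-def2-SVP (with p functions on hydrogen) in a conductor-like polarizable continuum model of dimethyl sulfoxide. Free energy gives a 26.4 kcal/mol barrier in free energy (harmonic, 1 atm) above the separated molecules at ωB97M-V/def2-TZVP//B3LYP-D3(BJ)/ma-def2-SVP (with p functions on hydrogen) in a conductor-like polarizable continuum model of dimethyl sulfoxide. Treating the low modes apart, I get a 27.7 kcal/mol barrier in free energy (low modes after Grimme, 1 atm) above the separated molecules at ωB97M-V/def2-TZVP//B3LYP-D3(BJ)/ma-def2-SVP (with p functions on hydrogen) in a conductor-like polarizable continuum model of dimethyl sulfoxide.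

One choice remains. A standard state is the reference concentration at which every species in a free energy is counted, here given either as a gas pressure or as a molarity. I switch the reference and arrive at a 25.8 kcal/mol barrier in free energy (low modes after Grimme, 1 M) above the separated molecules at ωB97M-V/def2-TZVP//B3LYP-D3(BJ)/ma-def2-SVP (with p functions on hydrogen) in a conductor-like polarizable continuum model of dimethyl sulfoxide. The harmonic treatment on that reference has a 24.5 kcal/mol barrier in free energy (harmonic, 1 M) above the separated molecules at ωB97M-V/def2-TZVP//B3LYP-D3(BJ)/ma-def2-SVP (with p functions on hydrogen) in a conductor-like polarizable continuum model of dimethyl sulfoxide.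

Next I keep the geometries and change the method. The barrier in electronic energy above the separated molecules in a conductor-like polarizable continuum model of dimethyl sulfoxide, always with the saddle point and the minima on both sides as optimised at B3LYP-D3(BJ)/ma-def2-SVP (with p functions on hydrogen), comes to 9.3 kcal/mol at B3LYP-D3(BJ)/ma-def2-SVP (with p functions on hydrogen), 11.2 kcal/mol at B3LYP-D3(BJ)/def2-TZVP, 13.4 kcal/mol at M06-2X/def2-TZVP and 13.4 kcal/mol at ωB97M-V/def2-TZVP.

Last I turn to the surrounding medium. Going from the gas phase to a conductor-like polarizable continuum model of dichloromethane at B3LYP-D3(BJ)/ma-def2-SVP (with p functions on hydrogen), both on the geometries optimised in a conductor-like polarizable continuum model of dimethyl sulfoxide, in electronic energy, raises the barrier, counted from the separated molecules, by 11.2 kcal/mol. Next, going from the gas phase to a conductor-like polarizable continuum model of dimethyl sulfoxide at B3LYP-D3(BJ)/ma-def2-SVP (with p functions on hydrogen), both on the geometries optimised in a conductor-like polarizable continuum model of dimethyl sulfoxide, in electronic energy, raises the barrier, counted from the separated molecules, by 12.5 kcal/mol. Then, going from the gas phase to a conductor-like polarizable continuum model of water at B3LYP-D3(BJ)/ma-def2-SVP (with p functions on hydrogen), both on the geometries optimised in a conductor-like polarizable continuum model of dimethyl sulfoxide, in electronic energy, raises the barrier, counted from the separated molecules, by 12.6 kcal/mol.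

Where does the step lead? The separated sides show a reaction energy in electronic energy between the separate, relaxed molecules of the two sides at ωB97M-V/def2-TZVP//B3LYP-D3(BJ)/ma-def2-SVP (with p functions on hydrogen) in a conductor-like polarizable continuum model of dimethyl sulfoxide that comes to 3.9 kcal/mol. The path shows a reaction energy in electronic energy between the minima at the two ends of the path at ωB97M-V/def2-TZVP//B3LYP-D3(BJ)/ma-def2-SVP (with p functions on hydrogen) in a conductor-like polarizable continuum model of dimethyl sulfoxide that comes to 9.1 kcal/mol. The path also shows a reaction energy in electronic energy between the minima at the two ends of the path at B3LYP-D3(BJ)/ma-def2-SVP (with p functions on hydrogen) in a conductor-like polarizable continuum model of dimethyl sulfoxide that comes to 11.0 kcal/mol. As for where the step ends, the blind forecast of -4.0 kcal/mol for the reaction energy in electronic energy between the separate, relaxed molecules of the two sides at ωB97M-V/def2-TZVP//B3LYP-D3(BJ)/ma-def2-SVP (with p functions on hydrogen) in a conductor-like polarizable continuum model of dimethyl sulfoxide lies 7.9 kcal/mol under the calculated value.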